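Let us start with what is drawn. In `CO[C:4](=O)[C:9]#[N:2]` the carbonyl carbon C4 carries a cyano group through C9, and on its other side a methoxy group. In `O=[C:4](CO)[C:9]#[N:2]` everything is the same except that a hydroxymethyl group stands where the methoxy group stood. The varied group sits directly on C4, the atom that trades one partner for another. C4-C9 breaks and C4-N2 forms, giving the isocyanides `[C-:9]#[N+:2][C:4](=O)OC` and `[C-:9]#[N+:2][C:4](=O)CO`. At the saddle point C4, C9 and N2 make a ring of three atoms.

What would one say from the structures alone? The forecaster reasoned that C4 would take on positive character as it lets go of the cyano carbon. It thought that the lone pair of the methoxy oxygen would support C4 there more than in the reactant. The hydroxymethyl group was expected to offer only weak support, and the forecaster thought that its hydroxyl hydrogen could steady the reactant through a contact with the cyano nitrogen that would be lost on the way up. The forecaster expected the methoxy member to have the lower barrier, with a gap that should stay limited since the core event would be shared.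

A word on conventions: unless something else is named, an energy here is an electronic energy at ωB97M-V/def2-TZVP on geometries from B3LYP-D3(BJ)/def2-SVP in the gas phase, and a barrier is counted from the minimum at the reactant end of the path. On which member comes out where, the blind forecast that the methoxy member would have the lower barrier does not hold: the barrier in electronic energy above the minimum at the reactant end of the path at ωB97M-V/def2-TZVP//B3LYP-D3(BJ)/def2-SVP in the gas phase for the methoxy member, 43.1 kcal/mol, is higher than that for the hydroxymethyl member, 40.9 kcal/mol. The barrier in electronic energy above the minimum at the reactant end of the path at ωB97M-V/def2-TZVP//B3LYP-D3(BJ)/def2-SVP in the gas phase of the methoxy member lies 2.2 kcal/mol above that of the hydroxymethyl member. As for the size of the separation, the blind forecast of 3.0 kcal/mol for the gap by which the methoxy member would lie below the other, both barriers taken in electronic energy above the minimum at the reactant end of the path at ωB97M-V/def2-TZVP//B3LYP-D3(BJ)/def2-SVP in the gas phase, came out 5.2 kcal/mol too large.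

Now we look at the two saddle points, and for that bond orders are Wiberg bond orders in the IAO basis, at B3LYP-D3(BJ)/def2-SVP. We ask about C4-C9 and C4-N2, the two bonds that touch the substituted carbon. The calculation finds that the two members are about the same in the mean share of their change in bond order that the two forming and breaking bonds have made, the share of its change in bond order that C4-N2 has made and the share of its change in bond order that C4-C9 has made, all at the transition state. Regarding position on the path, the transition state is central in both members. How evenly do the bonds change? Here the synchronicity at the transition state of the hydroxymethyl member, 0.69, is smaller than that at the transition state of the methoxy member, 0.75. Where does the step end? In the computed end points, the reaction energy in electronic energy between the minima at the two ends of the path at ωB97M-V/def2-TZVP//B3LYP-D3(BJ)/def2-SVP in the gas phase for the hydroxymethyl member, 10.7 kcal/mol, is lower than that for the methoxy member, 12.6 kcal/mol. At the geometry's own level we have a 47.9 kcal/mol barrier in electronic energy above the minimum at the reactant end of the path at B3LYP-D3(BJ)/def2-SVP in the gas phase for the methoxy member. Beside it stands a 46.1 kcal/mol barrier in electronic energy above the minimum at the reactant end of the path at B3LYP-D3(BJ)/def2-SVP in the gas phase for the hydroxymethyl member.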